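How far along its path does the saddle point of this step lie, and does the step go with its class?

Let us go slowly, and begin with what the drawing carries at the reacting atoms: `N#CC[C@@H:2]1[CH:3]=[CH:5][CH2:8][N:7]=[N:1]1>>N#CC/[CH:2]=[CH:3]/[CH:5]=[CH2:8].[N:7]#[N:1]`. Look at C2 to begin with. It holds one hydrogen and a cyanomethyl group, and it is the one stereocentre drawn in the reactant. That group is a methylene joined to a cyano group, and the cyano group stands on no ring atom. Now go to the other carbon bonded to nitrogen. C8 is a plain methylene with two hydrogens and no substituent. C3 and C5 each hold one hydrogen and nothing else. N1 and N7 hold no hydrogen and no group. They are joined to each other by a double bond, N1 is bonded to C2, and N7 is bonded to C8. C2 stands next to C3, and C8 stands next to C5.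

Now read each molecule as a whole. The left side, `N#CC[C@@H]1C=CCN=N1`, is a six-membered ring of four carbons and two nitrogens, with one carbon-carbon double bond and one nitrogen-nitrogen double bond opposite each other. The right side holds an open chain, `C=C/C=C/CC#N`, and `N#N`.

The step drawn here, read from left to right, is a retro-Diels-Alder loss of dinitrogen from a 3,6-dihydropyridazine to a diene.

What has to change to get from one side to the other? Two bonds break, C2-N1 and C8-N7, and these are the only links between the nitrogen pair and the carbons. N7-N1 rises to a triple bond, and the pair leaves as a small molecule of its own. C2-C3 rises to a double bond. C5-C8 rises to a double bond as well. C3-C5 drops to a single bond. All of this happens in the same step. The carbons C2, C3, C5 and C8 stay linked as a chain from one side to the other. The cyanomethyl group stays on C2, at one end of the diene, and C8 becomes the methylene end at the other. None of the bonds of the cyano group stands among those that change. So the two ends of the step differ as drawn: the carbon of C2-N1 carries the substituent, and the carbon of C8-N7 carries two hydrogens.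

Counted from the minimum at the reactant end of the path, the energies are electronic, at B3LYP-D3(BJ)/def2-SVP in the gas phase; how far a bond has come is measured by the share made of its change in Wiberg bond order from end to end of the path. This step's barrier is 9.4 kcal/mol and its reaction energy -30.9 kcal/mol. At the saddle point C2-N1 measures 1.86 Å (bond order 0.56) and C8-N7 measures 1.80 Å (bond order 0.61). There the two breaking bonds have come 38% of their way on the mean; in its class, 274 steps computed alike, the median is 38% and eight of ten lie between 35% and 41%: this step lies inside that span. Of these steps the half with a reaction energy of -31.5 kcal/mol or under has its saddle points at a median of 38%, the other half at 39%: within a point of each other: in this class the two halves do not part; this step is of the less downhill half. Over 87 classes computed alike the classes' saddle points lie at a median of 27% in the most downhill third of the classes, by their median reaction energies (-107.9 kcal/mol to -31.5 kcal/mol), of 39% in the middle third and of 51% in the third at the uphill end (-9.5 kcal/mol to +39.7 kcal/mol); this step's class, at -31.5 kcal/mol, stands in the first third; for related steps textbooks know this direction, the more downhill the earlier the saddle point, as the Hammond postulate. Within 3 points of the median of this step's class: there lie eight of ten or more of its steps, and so much a next step of the class has to allow for.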